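`C=[C:6]([C:4](C)=O)/[CH:5]=[N:9]/N`

On the drawn reactant, C6 carries a methylene end and, through the carbonyl carbon C4, an acetyl group. C6 is also joined to C5, the carbon of a carbon-nitrogen double bond, and the nitrogen of that bond, N9, bears an amino group. The reaction as drawn is `C=[C:6]([C:4](C)=O)/[CH:5]=[N:9]/N>>C=[C:6]=[CH:5][N:9](N)[C:4](C)=O`. On the right-hand side, N9 carries the acetyl group beside its amino group, and C6 sits between the methylene carbon and C5, with a double bond to each. Comparing the two sides, C4-N9 forms and C4-C6 breaks. C6-C5 rises to a double bond and C5-N9 drops to a single bond. At the transition state, the reacting atoms form a ring of four atoms.

The forecaster reasoned that the terminal amino nitrogen should push electron density onto N9. From the structures one would expect N9 to move toward C4 first, and the forecaster expected C4-C6 to lengthen and release only then. The forecaster concluded that the path would run in two stages through one saddle. It judged that the transition state would sit midway. The forecaster reasoned that the ring of four atoms, the lost enone conjugation and the twist at the methylene end would raise the cost of the step. It reasoned that the good nucleophile and the amide-like product would lower that cost somewhat.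

For the energies along the path, barriers are counted from the minimum at the reactant end of the path; unless something else is named they are given in electronic energy, in the gas phase, at B3LYP-D3(BJ)/def2-SVP. For the bonds, by bond order is meant the Wiberg bond order in the IAO basis. The two bonds to watch are C4-N9 and C4-C6: at 26% of the stretch of the path in which the bonds change the electronic energy at B3LYP-D3(BJ)/def2-SVP in the gas phase is 47.9 kcal/mol above the minimum at the reactant end of the path, with C4-N9 at 1.88 Å (bond order 0.34), C4-C6 at 1.69 Å (0.81). The atom C5 links C6 to N9 in both drawn structures.

How high does the saddle point stand? The calculation gives a barrier of 63.7 kcal/mol in electronic energy above the minimum at the reactant end of the path at B3LYP-D3(BJ)/def2-SVP in the gas phase. Beside it stands a barrier of 63.9 kcal/mol in electronic energy above the minimum at the reactant end of the path at ωB97M-V/def2-TZVP//B3LYP-D3(BJ)/def2-SVP in the gas phase. The blind forecast of 38.0 kcal/mol for the barrier in electronic energy above the minimum at the reactant end of the path at B3LYP-D3(BJ)/def2-SVP in the gas phase came out 25.7 kcal/mol too low.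

Where on the path does the transition state lie? The transition state lies at 51% of the stretch of the path in which the bonds change. The blind forecast that the transition state would be central does not hold: judged by how far the bond changes have come, the transition state is late.

C4-N9 reaches half of its change at 36% of the stretch of the path in which the bonds change, and C4-C6 reaches half of its change at 43% of that stretch. On the sequence of these two bonds, the blind forecast that C4-N9 would change before C4-C6 along the path has the numbers leaning its way: they put C4-N9 ahead, though not by enough on every measure for a firm call. As for the shape of the whole path, the forecast that the path would run in two stages does not hold: the path runs in one stage.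

Once more C4-N9 and C4-C6 are the bonds to look at: at 100% of the stretch of the path in which the bonds change the electronic energy at B3LYP-D3(BJ)/def2-SVP in the gas phase is 22.6 kcal/mol above the minimum at the reactant end of the path, with C4-N9 at 1.43 Å (bond order 1.01), C4-C6 at 2.92 Å (0.01). At 100% of that stretch the path is not yet at its end: the energy there lies 10.0 kcal/mol above the minimum at the product end of the path. The step carries a 12.6 kcal/mol reaction energy in electronic energy between the minima at the two ends of the path at B3LYP-D3(BJ)/def2-SVP in the gas phase.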